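`COC(=O)[N+:8](=[O:2])[O-:6].FC(F)(F)[C:9]#[CH:1]`

First thought on seeing the two structures: the forecaster pictured the nitro group as a three-atom dipole adding across the triple bond of the alkyne in a single concerted event. Here N8 carries the ester group and the two oxygens O2 and O6. C1 is the terminal carbon of the alkyne, and C9 carries the trifluoromethyl group. Two bonds form, O2-C1 and O6-C9, and that closes a five-membered ring of N8, O2, C1, C9 and O6. The triple bond C1-C9 becomes a double bond in the ring, the double bond O2-N8 becomes a single bond, and N8 loses its formal positive charge.

The forecaster reasoned that a nitro group would be a reluctant dipole. Its oxygen-nitrogen bonds were expected to be strong. Pyramidalizing the nitrogen should cost much stabilization. The ester group on N8 should ease that loss somewhat and leave the dipole strongly electrophilic. The trifluoromethyl group was thought to withdraw electrons as well. The forecaster expected a mismatch of frontier orbitals, with an electron-poor dipole meeting an electron-poor alkyne across a wide energy gap. The forecaster reasoned that this gap would push the barrier up, and that the loss of freedom in bringing two molecules together would add to it.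

For the two new bonds, the terminal carbon C1 should be the more accessible electrophilic site. C9 should be shielded by the trifluoromethyl group, and vinyl character next to that group should be less favorable. The forecaster concluded that O2-C1 should be the more advanced bond and that O6-C9 should be the lagging one. The forecaster judged that a barrier of that kind should rule out an early saddle point, and it expected a geometry midway between the reactants and the product ring.

Names for the two molecules: partner A is `COC(=O)[N+:8](=[O:2])[O-:6]`, which bears O2, O6 and N8, and partner B is `[CH:1]#[C:9]C(F)(F)F`, which bears C1 and C9.

How high is the step? Unless something else is named, an energy here is a free energy (low modes after Grimme, 1 atm) at ωB97M-V/def2-TZVP on geometries from B3LYP-D3(BJ)/def2-SVP in the gas phase, and a barrier is counted from the separated molecules. Start with distortion: the electronic distortion energy of partner B at B3LYP-D3(BJ)/def2-SVP in the gas phase, 11.2 kcal/mol, is smaller than that of partner A, 17.5 kcal/mol. Then the balance of the climb: the 17.5 kcal/mol of electronic energy to distort partner A, the 11.2 kcal/mol of electronic energy to distort partner B and the electronic interaction energy of -10.1 kcal/mol between them add up to the barrier of 18.6 kcal/mol in electronic energy above the separated molecules at B3LYP-D3(BJ)/def2-SVP in the gas phase. Next comes a 37.7 kcal/mol barrier in free energy (low modes after Grimme, 1 atm) above the separated molecules at ωB97M-V/def2-TZVP//B3LYP-D3(BJ)/def2-SVP in the gas phase. The blind forecast of 37.0 kcal/mol for the barrier in free energy (low modes after Grimme, 1 atm) above the separated molecules at ωB97M-V/def2-TZVP//B3LYP-D3(BJ)/def2-SVP in the gas phase came out 0.7 kcal/mol too low, which counts as a hit. The far side of the step comes with a reaction energy in free energy (low modes after Grimme, 1 atm) between the separate, relaxed molecules of the two sides at ωB97M-V/def2-TZVP//B3LYP-D3(BJ)/def2-SVP in the gas phase that comes to -16.6 kcal/mol.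

What does the path look like between those ends? The path runs in one stage. How far apart are the atoms at the saddle point? For the bond to the terminal carbon, the optimised structure has an O2-C1 distance of 1.92 Å at the transition state. The forecast of 2.08 Å for O2-C1 came out 0.16 Å too long. For the other new bond, the calculation has an O6-C9 distance of 1.97 Å. The forecast of 2.30 Å for O6-C9 came out 0.33 Å too long. Side by side, O6-C9 at the transition state, 1.97 Å, is longer than O2-C1, 1.92 Å. For scale, the path ends with an O2-C1 distance of 1.38 Å at the product end of the path and an O6-C9 distance of 1.39 Å.

Now the electrons. By bond order is meant the Wiberg bond order in the IAO basis, by charge the IAO charge, at B3LYP-D3(BJ)/def2-SVP. For the new bonds, the bond order of O2-C1 at the transition state, 0.45, and that of O6-C9, 0.41, are about the same. Inside the two partners, the computed structure has an O2-N8 bond order of 1.28 at the transition state, an N8-O6 bond order of 1.29 and a C1-C9 bond order of 2.36. Charge flows between the molecules as well: partner A has taken up 0.10 e of charge at the transition state, and partner B has given up 0.10 e of charge at the transition state.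

How far have the new bonds come? O2-C1 has made 43% of its change in bond order at the transition state, and O6-C9 has made 41% of its change in bond order. On average the two forming bonds stand at 42% of their change in bond order. Concerning the place of the saddle point on the path, the blind forecast that the transition state would be central holds: the saddle point is central.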